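Which bonds change when this pyrone meets this alkene, and what margin do I keep on a further step of its kind?

Let us start from the drawing: `O=c1o[cH:5][cH:8][cH:2][cH:3]1.C[C:4](C1CC1)=[CH2:9]>>C[C@:4]1(C2CC2)[C@H:5]2OC(=O)[C@H:3]([CH:2]=[CH:8]2)[CH2:9]1`.

The step drawn here, read from left to right, is a Diels-Alder reaction of a 2-pyrone with an alkene.

Look at the reacting atoms on the left. In the pyrone, a six-membered ring, C5 is bonded to the ring oxygen and C3 to the carbonyl carbon of the ester group, and each of the two carries one hydrogen. C5 and C3 are the two ends of the diene, linked through C8 and C2. In the alkene, C9 is a methylene end, and C4 bears a methyl group and a cyclopropyl group. On the right stands one bridged molecule, and nothing else is drawn on that side. Two bonds form: C3-C9 and C5-C4. C9-C4 drops to a single bond, as do C8-C5 and C3-C2, and C2-C8 rises to a double bond. C5 and C3 are now joined by three bridges: the ester group, the pair C8 and C2, and the pair C4 and C9. C3, C4 and C5 are drawn with a defined configuration in the product.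

The geometries come from B3LYP-D3(BJ)/def2-SVP and stay the same at both levels; the energies are electronic, in the gas phase; by reaction energy is meant the difference between the separate, relaxed molecules of the two sides.

From B3LYP-D3(BJ)/def2-SVP to ωB97M-V/def2-TZVP this step's reaction energy goes from -23.6 kcal/mol to -28.9 kcal/mol: the reaction energy shifts by -5.3 kcal/mol.

Among the 317 steps counted for this class, the same change of level shifts the reaction energy by -5.2 kcal/mol in the median, by -6.4 kcal/mol to -4.2 kcal/mol in eight of ten; this step is among those counted and lies inside that span.

On a further step of the class, its reaction energy at B3LYP-D3(BJ)/def2-SVP less 5.2 kcal/mol stands for the one at ωB97M-V/def2-TZVP, with a margin of 1.2 kcal/mol, as far as that span reaches from the median; such a margin covers the move from one level to the other and says nothing of the error left at the second.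

For this step the rule yields -23.6 kcal/mol less 5.2 kcal/mol, that is -28.8 kcal/mol; the calculation at ωB97M-V/def2-TZVP has -28.9 kcal/mol, a gap of 0.1 kcal/mol, inside the margin.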